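Question: in the step `CC(C)C[C:1]1=[C:8](F)[C:6](=[O:3])[C:2](=[O:7])[O:4]1>>CC(C)C[C:1]([C:8](F)=[C:6]=[O:3])=[O:4].[C-:2]#[O+:7]`, what does replacing the isobutyl group on C1 by a 4-fluorophenyl group do to the barrier and to the transition state?

Start with what is drawn. The ring of `CC(C)C[C:1]1=[C:8](F)[C:6](=[O:3])[C:2](=[O:7])[O:4]1` has five atoms: O4, C1, C8, C6 and C2. C1 carries the isobutyl group here and the 4-fluorophenyl group in `Fc1ccc([C:1]2=[C:8](F)[C:6](=[O:3])[C:2](=[O:7])[O:4]2)cc1`, and that is the one change. C1 is double-bonded to C8, which bears a fluorine, and single-bonded to O4. C6 carries the carbonyl oxygen O3 and C2 carries the carbonyl oxygen O7, and these two carbonyl carbons are neighbours. The bonds that break are O4-C2 and C2-C6, and C2 leaves with O7 as carbon monoxide. In the open fragment O4-C1 rises to a double bond, C8-C1 drops to a single bond and C6-C8 rises to a double bond, giving a ketone at C1 and a ketene at C8 and C6, while in the carbon monoxide C2-O7 rises to a triple bond. The varied group stands on neither breaking bond: it sits on C1, next to O4, an atom that loses a bond.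

The forecaster reasoned that a planar aryl group on C1 would conjugate with the forming carbonyl at O4-C1 and with the emerging acyl ketene. It reasoned, mistakenly, that this system would be more extended than the ring left behind; in fact the aryl group is already conjugated with the ring's C8-C1 double bond and C6 carbonyl, and opening the ring does not extend that conjugation. The forecaster judged that an isobutyl group would help reactant and transition state about equally. The forecaster expected the 4-fluorophenyl member to have the lower barrier and guessed a figure for the gap.

What follows is electronic energy at ωB97M-V/def2-TZVP on geometries from B3LYP-D3(BJ)/def2-SVP in the gas phase, with each barrier counted from the reactant at its lowest located minimum, wherever nothing else is named. Now the order of the two barriers in the calculation. The blind forecast that the 4-fluorophenyl member would have the lower barrier does not hold: the barrier in electronic energy above the reactant at its lowest located minimum at ωB97M-V/def2-TZVP//B3LYP-D3(BJ)/def2-SVP in the gas phase for the isobutyl member, 31.4 kcal/mol, is lower than that for the 4-fluorophenyl member, 33.2 kcal/mol. As for the difference between them, the barrier in electronic energy above the reactant at its lowest located minimum at ωB97M-V/def2-TZVP//B3LYP-D3(BJ)/def2-SVP in the gas phase of the isobutyl member lies 1.8 kcal/mol below that of the 4-fluorophenyl member. The blind forecast of 1.5 kcal/mol for the gap by which the 4-fluorophenyl member would lie below the other, both barriers taken in electronic energy above the reactant at its lowest located minimum at ωB97M-V/def2-TZVP//B3LYP-D3(BJ)/def2-SVP in the gas phase, came out 3.3 kcal/mol too large.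

Next comes the transition state of each member. O4 is bonded to C1. The bonds to ask about are O4-C2 and then C2-C6. By bond order is meant the Wiberg bond order in the IAO basis, at B3LYP-D3(BJ)/def2-SVP. The two members are about the same in the O4-C2 distance, the C2-C6 distance, the share of its change in bond order that O4-C2 has made and the share of its change in bond order that C2-C6 has made, all at the transition state. Along the path, the transition state is late in both members. Where the step ends, the calculation finds that the reaction energy in electronic energy between the separate, relaxed molecules of the two sides at ωB97M-V/def2-TZVP//B3LYP-D3(BJ)/def2-SVP in the gas phase for the 4-fluorophenyl member, 23.2 kcal/mol, is higher than that for the isobutyl member, 22.0 kcal/mol. Finally, the barrier in electronic energy above the reactant at its lowest located minimum at B3LYP-D3(BJ)/def2-SVP in the gas phase for the isobutyl member, 32.0 kcal/mol, is lower than that for the 4-fluorophenyl member, 35.9 kcal/mol.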